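`CC(C)(C)[C:8]#[N+:9][CH2-:5].Cl[C:1]#[CH:2]`

Let us begin with what stands on the board. C8 carries the tert-butyl group and is triply bonded to N9, the atom with the formal positive charge. N9 is joined to C5, a methylene end with the formal negative charge. In the other molecule, C1 carries the chlorine and C2 carries one hydrogen. We write the step as `CC(C)(C)[C:8]#[N+:9][CH2-:5].Cl[C:1]#[CH:2]>>CC(C)(C)[C:8]1=[N:9][CH2:5][CH:2]=[C:1]1Cl`.

The step drawn here, read from left to right, is a 1,3-dipolar cycloaddition of a nitrile ylide to an alkyne.

Two bonds must form: C8-C1 and C5-C2. The product holds a five-membered ring.

What can we say before any energy is on the board? The forecaster reasoned that the frontier orbitals of the dipole lie high. It reasoned that the main interaction would be donation from the dipole's occupied orbital into the empty orbital of the alkyne. The forecaster thought the chlorine would lower that empty orbital. The forecaster expected the electron-poor alkyne to ease the climb. The forecaster reasoned that two new carbon-carbon bonds would replace one pi bond of the alkyne and the weak ylide character of the dipole. It expected a negative reaction energy from that exchange.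

Now we need a convention. Energies are given in electronic energy at ωB97M-V/def2-TZVP//B3LYP-D3(BJ)/def2-SVP in the gas phase and a barrier is counted from the separated molecules, unless something else is named. On that footing the calculation gives a 6.2 kcal/mol barrier in electronic energy above the separated molecules at ωB97M-V/def2-TZVP//B3LYP-D3(BJ)/def2-SVP in the gas phase. The blind forecast of 6.0 kcal/mol for the barrier in electronic energy above the separated molecules at ωB97M-V/def2-TZVP//B3LYP-D3(BJ)/def2-SVP in the gas phase came out 0.2 kcal/mol too low, which counts as a hit.

Let us walk through the kinds of energy, one at a time. Zero-point energy is the vibrational energy that a molecule retains even in its lowest vibrational state. Adding that term, we reach a 6.9 kcal/mol barrier in electronic energy with zero-point energy above the separated molecules at ωB97M-V/def2-TZVP//B3LYP-D3(BJ)/def2-SVP in the gas phase. Enthalpy comes next, with a 6.5 kcal/mol barrier in enthalpy above the separated molecules at ωB97M-V/def2-TZVP//B3LYP-D3(BJ)/def2-SVP in the gas phase.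

Moving on to free energy, we arrive at an 18.2 kcal/mol barrier in free energy (harmonic, 1 atm) above the separated molecules at ωB97M-V/def2-TZVP//B3LYP-D3(BJ)/def2-SVP in the gas phase. A change of standard state brings us to a 16.3 kcal/mol barrier in free energy (harmonic, 1 M) above the separated molecules at ωB97M-V/def2-TZVP//B3LYP-D3(BJ)/def2-SVP in the gas phase. The low-mode treatment on that same standard state gives a 16.3 kcal/mol barrier in free energy (low modes after Grimme, 1 M) above the separated molecules at ωB97M-V/def2-TZVP//B3LYP-D3(BJ)/def2-SVP in the gas phase.

Now we keep the geometries fixed and change the method. The barrier in electronic energy above the separated molecules in the gas phase, always with the saddle point and the minima on both sides as optimised at B3LYP-D3(BJ)/def2-SVP, comes to 2.8 kcal/mol at B3LYP-D3(BJ)/def2-SVP, 5.2 kcal/mol at M06-2X/6-311+G(d,p), 4.4 kcal/mol at M06-2X/6-31G(d), 4.2 kcal/mol at PBE0-D3(BJ)/def2-TZVP and 6.2 kcal/mol at ωB97M-V/def2-TZVP.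

Solvent comes last on our board. The barrier, counted from the separated molecules, rises by 1.1 kcal/mol on the way from the gas phase into a conductor-like polarizable continuum model of acetonitrile, at B3LYP-D3(BJ)/def2-SVP, in electronic energy. Turning to the other solvent, the barrier, counted from the separated molecules, moves by 0.6 kcal/mol on the way from the gas phase into the SMD (solvation model based on density) continuum model of toluene, at B3LYP-D3(BJ)/def2-SVP, in electronic energy: the two values count as about the same.

Where does the step lead? The step shows a reaction energy of -99.6 kcal/mol in electronic energy between the minima at the two ends of the path at ωB97M-V/def2-TZVP//B3LYP-D3(BJ)/def2-SVP in the gas phase. The blind forecast of -68.0 kcal/mol for the reaction energy in electronic energy between the separate, relaxed molecules of the two sides at ωB97M-V/def2-TZVP//B3LYP-D3(BJ)/def2-SVP in the gas phase came out 34.9 kcal/mol too high.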